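`CC(C)[C:7]([O:3][CH2:1][CH:9]=[CH2:5])=[S:2]>>CC(C)[C:7](=[O:3])[S:2][CH2:5][CH:9]=[CH2:1]`

`c1ccc([C:7]([O:3][CH2:1][CH:9]=[CH2:5])=[S:2])cc1>>c1ccc([C:7](=[O:3])[S:2][CH2:5][CH:9]=[CH2:1])cc1`

Each of the two reactions drawn here, read from left to right, is a [3,3] rearrangement of an O-allylic thiono compound to the S-allylic thiolo compound, drawn as one step.

What stays the same in both reactions is the working part of the molecule. C7 has a double bond to the sulfur S2 and a single bond to the oxygen O3, and O3 holds an allyl group: the methylene carbon C1, then C9, then the terminal alkene carbon C5. In the isopropyl member and the phenyl member alike, the new bond S2-C5 forms and O3-C1 breaks. C7-O3 rises to a double bond, and S2-C7 drops to a single bond. In the allyl chain, C1-C9 rises to a double bond, and C9-C5 drops to a single bond. The one group that differs stands on C7: an isopropyl group, joined through its branching carbon, in the isopropyl member, and a phenyl ring, joined through a ring carbon, in the phenyl member. C7 is one of the reacting atoms, but it neither gains nor loses a neighbour; its bond to the group stays as drawn. Each product is a thiol ester with the allyl group on sulfur, attached through C5 and with C1 as its terminal alkene carbon.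

Electronic energy and the gas phase apply to every barrier here; for either member a barrier is the height above the reactant at its lowest located minimum; a gap is called only where it is larger than 1.0 kcal/mol; both levels use one set of geometries, optimised at B3LYP-D3(BJ)/def2-SVP. Each member's transition state is a chair; the boat paths are not compared here.

The barriers at B3LYP/def2-SVP are 31.6 kcal/mol for the isopropyl member and 31.7 kcal/mol for the phenyl member; at 0.1 kcal/mol apart the two are too close to call.

At B3LYP-D3(BJ)/def2-SVP the calculation gives 30.1 kcal/mol for the isopropyl member and 28.3 kcal/mol for the phenyl member: the phenyl member has the lower barrier, by 1.8 kcal/mol.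

Set against B3LYP/def2-SVP, B3LYP-D3(BJ)/def2-SVP moves the isopropyl member's barrier by -1.5 kcal/mol and the phenyl member's by -3.4 kcal/mol; taken as the phenyl member's barrier less the isopropyl member's, the gap is +0.1 kcal/mol at B3LYP/def2-SVP and -1.8 kcal/mol at B3LYP-D3(BJ)/def2-SVP, a move of 1.9 kcal/mol.

Across 143 counted pairs of 121 reactions in this class, the same change of level moves a barrier by 2.5 kcal/mol in the median and a pair's gap by 0.8 kcal/mol, sizes without sign; eight of ten gaps move by 1.6 kcal/mol or less; where the gap is called at B3LYP/def2-SVP, in 77 pairs, the order holds at B3LYP-D3(BJ)/def2-SVP in 55, turns in 3 and is too close to call in 19; this pair is one of those counted.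

With a further pair of the class in view, the gap at B3LYP/def2-SVP stands for the gap at B3LYP-D3(BJ)/def2-SVP, give or take 1.6 kcal/mol in eight cases of ten; a single barrier is another matter: its median move, 2.5 kcal/mol, is at least twice the gap's, 0.8 kcal/mol; these numbers leave aside how near either level comes to the truth.

For this pair the gap's move is 1.9 kcal/mol: beyond the 1.6 kcal/mol that covers eight cases of ten; and an order that cannot be called at B3LYP/def2-SVP is called at B3LYP-D3(BJ)/def2-SVP: the lower barrier is the phenyl member's.

How often such an estimate holds was counted on some computed cases of the class; for further cases it may hold less often.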